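`C[Si](C)(C)[c:5]1[cH:7][cH:4]o[cH:3]1.FC(F)[CH:6]=[O:2]`

The ring of atoms in which the bonds change has six members at the saddle point, namely C3, C5, C7, C4, C6 and O2, in the step `C[Si](C)(C)[c:5]1[cH:7][cH:4]o[cH:3]1.FC(F)[CH:6]=[O:2]>>C[Si](C)(C)[C:5]1=[CH:7][C@@H:4]2O[C@H:3]1[O:2][C@@H:6]2C(F)F`. The step drawn here, read from left to right, is a hetero-Diels-Alder reaction of a diene with a heterodienophile. In `C[Si](C)(C)[c:5]1[cH:7][cH:4]o[cH:3]1` the ring oxygen joins C3 and C4, and the trimethylsilyl group stands on C5. In `[O:2]=[CH:6]C(F)F` the difluoromethyl group stands on C6, which carries a double bond to O2.

Two bonds form between the partners: C4-C6 and C3-O2. Reading the product `C[Si](C)(C)[C:5]1=[CH:7][C@@H:4]2O[C@H:3]1[O:2][C@@H:6]2C(F)F` against the reactants, C7-C5 rises to a double bond, C6-O2 drops to a single bond, C4-C7 drops to a single bond and C5-C3 drops to a single bond. C3 and C4 are now linked by three bridges: the old ring oxygen, the pair C5 and C7, and the pair O2 and C6. The transition state is endo, the reference group being the difluoromethyl group.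

The saddle point and the minima on both sides were optimised at B3LYP-D3(BJ)/def2-SVP, and each further level discussed here is a single point on those structures. How high is the barrier to this reorganisation, what energy separates the two sides, and how far do these numbers differ from level to level? Here the level is B3LYP-D3(BJ)/def2-SVP in the gas phase, energies are told in electronic energy and a barrier is measured from the separated molecules, save where something else is named. The calculation arrives at a barrier of 13.4 kcal/mol at B3LYP-D3(BJ)/def2-SVP in the gas phase, in electronic energy, above the separated molecules. For the step as a whole it finds a -2.0 kcal/mol reaction energy at B3LYP-D3(BJ)/def2-SVP in the gas phase, in electronic energy, between the separate, relaxed molecules of the two sides.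

What, then, does M06-2X/6-31G(d) make of this step? A single point there brings a barrier of 12.8 kcal/mol at M06-2X/6-31G(d)//B3LYP-D3(BJ)/def2-SVP in the gas phase, in electronic energy, above the separated molecules. The two sides of the step are separated by a -9.1 kcal/mol reaction energy at M06-2X/6-31G(d)//B3LYP-D3(BJ)/def2-SVP in the gas phase, in electronic energy, between the separate, relaxed molecules of the two sides. Set against B3LYP-D3(BJ)/def2-SVP, M06-2X/6-31G(d)//B3LYP-D3(BJ)/def2-SVP moves the barrier, counted from the separated molecules, by 0.6 kcal/mol: the two values count as about the same; both barriers are in electronic energy in the gas phase.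

The remaining level is ωB97X-D/def2-SVP, and the same two questions apply to it. Its single point brings a barrier of 14.8 kcal/mol at ωB97X-D/def2-SVP//B3LYP-D3(BJ)/def2-SVP in the gas phase, in electronic energy, above the separated molecules. For the two sides of the step, the computed value is a -6.0 kcal/mol reaction energy at ωB97X-D/def2-SVP//B3LYP-D3(BJ)/def2-SVP in the gas phase, in electronic energy, between the separate, relaxed molecules of the two sides. Set against B3LYP-D3(BJ)/def2-SVP, ωB97X-D/def2-SVP//B3LYP-D3(BJ)/def2-SVP raises the barrier, counted from the separated molecules, by 1.4 kcal/mol; both barriers are in electronic energy in the gas phase.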